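Bonds to make and break in `O=C(c1ccc([C:2]#[N+:9][S-:7])cc1)C(F)(F)F.N#C[C:1]#[C:5]C#N>>N#C[c:1]1[c:2](-c2ccc(C(=O)C(F)(F)F)cc2)[n:9][s:7][c:5]1C#N`: C2-C1 forms, S7-C5 forms, and nothing breaks outright. As drawn, from left to right, this step is a 1,3-dipolar cycloaddition of a nitrile sulfide to an alkyne.

The nitrile sulfide is the molecule on the left: a benzene ring with two groups para to each other. One is the trifluoroacetyl group, a ketone carbonyl whose carbon carries a trifluoromethyl group. The other is the reacting unit, the chain C2, N9, S7. As drawn, C2 is triple-bonded to N9, N9 holds a formal plus charge, and S7 holds a formal minus charge, with N9 as its one bonded neighbour. C2 has the benzene ring as its one substituent. So the ends of the chain are C2 and S7, and these two atoms take the new bonds. N9 is the middle atom and gets no new partner.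

The other molecule is dicyanoacetylene. C1 and C5 are its alkyne carbons, triple-bonded to each other, and each carries one cyano group. The two ends are identical as drawn, so pairing C2 with C5 and S7 with C1 gives the same product as the labelled pairing.

Note for later: C2-N9 is drawn triple on the left and as a ring bond on the right, and the same goes for C1-C5. The product is neutral as drawn, and its new feature is a five-membered ring, an isothiazole. In that ring S7 sits between N9 and C5, C2 bears the benzene ring, and C1 and C5 each bear a cyano group.

Both barriers are electronic energies in the gas phase, counted from the separated molecules, on geometries from B3LYP-D3(BJ)/def2-SVP. This step's barrier is 3.3 kcal/mol at B3LYP-D3(BJ)/def2-SVP and 4.3 kcal/mol at B3LYP-D3(BJ)/def2-TZVP: it moves by +1.0 kcal/mol. The 298 steps of its class computed alike show +2.4 kcal/mol in the median for that change, eight of ten between +1.8 kcal/mol and +3.4 kcal/mol: this step lies under the lower end of that span. A next step of this class computed alike: its barrier at B3LYP-D3(BJ)/def2-SVP plus the class's median, give or take 1.0 kcal/mol, is what to expect at B3LYP-D3(BJ)/def2-TZVP: it held in eight of ten or more of these steps. Held against this step: the sum, 5.7 kcal/mol, lies 1.4 kcal/mol from the barrier at B3LYP-D3(BJ)/def2-TZVP, 4.3 kcal/mol: outside the allowance.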